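Two bonds have to be made in `CO/[CH:7]=[CH:1]/[CH:4]=[CH2:8].c1cc(C[CH:6]=[O:9])ccn1>>CO[C@H:7]1[CH:1]=[CH:4][CH2:8][O:9][C@H:6]1Cc1ccncc1`: C7-C6 and C8-O9. No bond breaks outright as drawn, but the double bonds are redistributed. C6-O9 drops to a single bond. C7-C1 drops to a single bond, and C4-C8 drops to a single bond. C1-C4 rises to a double bond. As drawn, from left to right, this step is a hetero-Diels-Alder reaction of a diene with a heterodienophile.

As a synthetic chemist, I look at what is attached to these atoms. C7 carries the methoxy group, and C8 is a bare methylene end. C6 is the aldehyde carbon, and it carries a methylene linked to a pyridine ring. In the product, C7 and C6 are neighbours in a six-membered ring that holds O9, and C1-C4 is the one double bond in that ring.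

The calculation locates a saddle point for this step. There the reacting atoms form a ring of six atoms, and the shape is endo. That saddle point and the minima on both sides were optimised at B3LYP-D3(BJ)/def2-SVP. What do I want to know before planning anything? How high is the barrier, and how far does that number differ from level to level on the same structures?

For what comes next, unless something else is named, an energy here is an electronic energy at B3LYP-D3(BJ)/def2-SVP in the gas phase and a barrier is counted from the separated molecules. This step carries a barrier that comes to 20.0 kcal/mol in electronic energy above the separated molecules at B3LYP-D3(BJ)/def2-SVP in the gas phase. Every other level here is a single point on those structures. With a second basis set the calculation gives a barrier that comes to 19.1 kcal/mol in electronic energy above the separated molecules at B3LYP-D3(BJ)/6-31G(d)//B3LYP-D3(BJ)/def2-SVP in the gas phase. A second functional on the basis set of the geometry gives a barrier that comes to 18.6 kcal/mol in electronic energy above the separated molecules at PBE0-D3(BJ)/def2-SVP//B3LYP-D3(BJ)/def2-SVP in the gas phase. That second functional on a third basis set gives a barrier that comes to 22.2 kcal/mol in electronic energy above the separated molecules at PBE0-D3(BJ)/def2-TZVP//B3LYP-D3(BJ)/def2-SVP in the gas phase.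

Now the product side, with the same four levels. The step comes out with a -20.8 kcal/mol reaction energy in electronic energy between the separate, relaxed molecules of the two sides at B3LYP-D3(BJ)/def2-SVP in the gas phase. The second basis set brings a -21.8 kcal/mol reaction energy in electronic energy between the separate, relaxed molecules of the two sides at B3LYP-D3(BJ)/6-31G(d)//B3LYP-D3(BJ)/def2-SVP in the gas phase. The second functional brings a -28.5 kcal/mol reaction energy in electronic energy between the separate, relaxed molecules of the two sides at PBE0-D3(BJ)/def2-SVP//B3LYP-D3(BJ)/def2-SVP in the gas phase. On the third basis set, the calculation has a -23.4 kcal/mol reaction energy in electronic energy between the separate, relaxed molecules of the two sides at PBE0-D3(BJ)/def2-TZVP//B3LYP-D3(BJ)/def2-SVP in the gas phase.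

Next I set each single point beside the barrier from the level of the geometry, in the same order. For the second basis set, going from B3LYP-D3(BJ)/def2-SVP to B3LYP-D3(BJ)/6-31G(d)//B3LYP-D3(BJ)/def2-SVP, in electronic energy in the gas phase, moves the barrier, counted from the separated molecules, by 0.9 kcal/mol: the two values count as about the same. For the second functional, going from B3LYP-D3(BJ)/def2-SVP to PBE0-D3(BJ)/def2-SVP//B3LYP-D3(BJ)/def2-SVP, in electronic energy in the gas phase, lowers the barrier, counted from the separated molecules, by 1.4 kcal/mol. For that functional on the third basis set, going from B3LYP-D3(BJ)/def2-SVP to PBE0-D3(BJ)/def2-TZVP//B3LYP-D3(BJ)/def2-SVP, in electronic energy in the gas phase, raises the barrier, counted from the separated molecules, by 2.2 kcal/mol.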